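What stands on the reacting atoms? In `N#CC[N:5]=[N+:6]=[N-:1]` the azide nitrogen N5 carries a methylene group that bears a cyano group, N6 is the central atom with the positive formal charge, and N1 is the free end with the negative one. In `COC(=O)[CH:8]=[CH2:7]` the alkene carbon C8 carries the methyl ester group, and C7 is the unsubstituted methylene end.

Which bonds must change? N5-C8 forms and N1-C7 forms. The product `COC(=O)[C@@H:8]1[N:5](CC#N)[N:6]=[N:1][CH2:7]1` is thus a five-membered ring, with the ester group on C8 and the cyanomethyl group on N5. At the saddle point the reacting atoms form a ring of five atoms, and the ester carbonyl group is s-trans to the reacting double bond beside it.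

How high would the climb be, judged from the structures alone? The forecaster reasoned that the ester group pulls electron density out of the alkene and makes C7 its most electrophilic carbon. It mistook N1 for the nucleophilic end of the azide, which is in fact the substituted nitrogen N5, and reasoned from that mistake that the pairing of the ends should suit the polarity of both partners. The cyano group was expected to push the barrier up somewhat, since the forecaster thought it would bring down the filled orbitals of the azide while standing outside its conjugation. For the reaction energy the forecaster argued that trading pi bonds for sigma bonds should release energy, and that the lost conjugation between ester and alkene would take some of it back.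

An energy needs its convention: the level is ωB97M-V/def2-TZVP//B3LYP-D3(BJ)/def2-SVP in the gas phase and the energies are given in electronic energy, unless something else is named; a barrier is counted from the separated molecules. The saddle point then stands as a 15.0 kcal/mol barrier in electronic energy above the separated molecules at ωB97M-V/def2-TZVP//B3LYP-D3(BJ)/def2-SVP in the gas phase. The blind forecast of 21.0 kcal/mol for the barrier in electronic energy above the separated molecules at ωB97M-V/def2-TZVP//B3LYP-D3(BJ)/def2-SVP in the gas phase came out 6.0 kcal/mol too high.

Where does the ring lie against the two reactants? The blind forecast of -30.0 kcal/mol for the reaction energy in electronic energy between the separate, relaxed molecules of the two sides at ωB97M-V/def2-TZVP//B3LYP-D3(BJ)/def2-SVP in the gas phase came out 0.2 kcal/mol too high, which counts as a hit.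

From where else can the climb be counted? The two partners form a complex on their way to the saddle point, and from that minimum the calculation finds a 20.7 kcal/mol barrier in electronic energy above the complex of the two partners at ωB97M-V/def2-TZVP//B3LYP-D3(BJ)/def2-SVP in the gas phase.

What do other levels make of the same geometries? Set side by side, keeping the structures of the saddle point and of the minima on both sides as B3LYP-D3(BJ)/def2-SVP gave them, the barrier in electronic energy above the separated molecules in the gas phase is 7.8 kcal/mol at B3LYP-D3(BJ)/def2-SVP, 17.0 kcal/mol at M06-2X/def2-TZVP, 7.7 kcal/mol at PBE0-D3(BJ)/def2-SVP, 11.8 kcal/mol at PBE0-D3(BJ)/def2-TZVP and 15.0 kcal/mol at ωB97M-V/def2-TZVP. Against the geometry's own level, going from B3LYP-D3(BJ)/def2-SVP to M06-2X/def2-TZVP//B3LYP-D3(BJ)/def2-SVP, in electronic energy in the gas phase, raises the barrier, counted from the separated molecules, by 9.1 kcal/mol. With the other functional, going from B3LYP-D3(BJ)/def2-SVP to PBE0-D3(BJ)/def2-SVP//B3LYP-D3(BJ)/def2-SVP, in electronic energy in the gas phase, moves the barrier, counted from the separated molecules, by 0.1 kcal/mol, which counts as about the same. In its triple-zeta form, going from B3LYP-D3(BJ)/def2-SVP to PBE0-D3(BJ)/def2-TZVP//B3LYP-D3(BJ)/def2-SVP, in electronic energy in the gas phase, raises the barrier, counted from the separated molecules, by 4.0 kcal/mol.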